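`[cH:2]1[cH:5][n:11][n:1][cH:8][n:7]1.COC(=O)O[CH:10]=[CH2:9]>>COC(=O)O[C@H:10]1[C@@H:8]2[N:1]=[N:11][C@@H:5]([CH:2]=[N:7]2)[CH2:9]1`

`[cH:2]1[cH:5][n:11][n:1][cH:8][n:7]1.[CH2:9]=[CH2:10]>>[CH:2]1=[N:7][C@@H:8]2[N:1]=[N:11][C@H:5]1[CH2:9][CH2:10]2`

The two reactions drawn here belong to one class: read from left to right, each is a Diels-Alder reaction of an azine with an alkene or allene.

The single change between the two structures is the group on C10: the methoxycarbonyloxy member carries a methoxycarbonyloxy group there, attached through its oxygen, and the hydrogen member carries a hydrogen atom. That group stands directly on a reacting atom: C10 is an end of the new bond C8-C10. The azine is the same in both members, a six-membered triazine ring that runs C2, C5, N11, N1, C8, N7. Its partner is methyl vinyl carbonate in the methoxycarbonyloxy member and ethene in the hydrogen member; in each, C9 is a methylene end and C9-C10 is the double bond. Two bonds form, C5-C9 and C8-C10, and they join C5 and C8, opposite atoms of the ring, to the two alkene carbons. The drawing shows no bond that breaks. C9-C10 drops to a single bond. Within the ring, N11-N1 and C2-N7 each rise to a double bond, and C5-N11, N1-C8, C2-C5 and C8-N7 each drop to a single bond. Each product is a bicycle with bridgeheads C5 and C8, linked by three two-atom bridges: N11-N1, C2-N7 and C9-C10. The product of the methoxycarbonyloxy member keeps its group on C10; that of the hydrogen member has a methylene there.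

The two barriers have the same kind of zero: the separated molecules; every barrier below is computed at B3LYP-D3(BJ)/def2-SVP in the gas phase; which barrier is the lower is said only for gaps over 1.0 kcal/mol; one set of geometries, from B3LYP-D3(BJ)/def2-SVP, serves both kinds of energy, and the harmonic frequencies come from there too; for the free energies every molecule counts as an ideal gas at 1 atm and 298.15 K; the free energy, unlike the electronic energy, counts that two separate molecules give up free motion to reach one saddle point.

The barriers in electronic energy are 16.8 kcal/mol for the methoxycarbonyloxy member and 14.9 kcal/mol for the hydrogen member: the hydrogen member has the lower barrier, by 1.9 kcal/mol.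

In free energy, the methoxycarbonyloxy member has a barrier of 31.9 kcal/mol and the hydrogen member one of 28.8 kcal/mol: the hydrogen member has the lower barrier, by 3.1 kcal/mol.

From electronic energy to free energy the methoxycarbonyloxy member's barrier moves by +15.1 kcal/mol and the hydrogen member's by +13.9 kcal/mol; the gap, the hydrogen member's barrier less the methoxycarbonyloxy member's, goes from -1.9 kcal/mol to -3.1 kcal/mol: a move of 1.2 kcal/mol.

Over 319 counted pairs, made of 277 reactions of this class, 15.9 kcal/mol is the median size of a barrier's move and 0.6 kcal/mol that of a gap's; eight of ten gaps move by 1.1 kcal/mol or less; the order that is called in electronic energy, in 193 pairs, stands in free energy in 157, is turned round in none and is too close to call in 36; this pair is one of those counted.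

As for a further pair of this class, the gap in free energy is usually found within 1.1 kcal/mol of the gap in electronic energy; against a gap's 0.6 kcal/mol, a barrier's own median move is 15.9 kcal/mol: twice as much or more; none of these numbers says how accurate the harmonic treatment is.

The gap of this pair moves by 1.2 kcal/mol, which lies beyond the 1.1 kcal/mol that covers eight cases of ten; the pair's order holds: the hydrogen member has the lower barrier in electronic energy and in free energy.

How often such an estimate holds was counted on some computed cases of the class; for further cases it may hold less often.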